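How high is the barrier of the step `CC(C)[C:8]1=[C:7](C)[CH2:2][S:3](=O)(=O)[CH2:6]1>>CC(C)[C:8]([C:7](C)=[CH2:2])=[CH2:6].O=[S:3]=O`, how long are its two breaking bonds at the top, and where on the path does that top lie?

What the forecaster could see were the structures, the bonds that change, the level and the medium; what it could not see was any number of the calculation. The drawn ring has five atoms, and one of them is a sulfur bearing two oxygens. S3 is bonded to C2 and C6, and the ring's double bond joins C7 to C8. The methyl group stands on C7 and the isopropyl group on C8. Reading across the arrow, C2-S3 and C6-S3 break, C6-C8 and C7-C2 each rise to a double bond, and C8-C7 drops to a single bond. As drawn, from left to right, this step is a cheletropic loss of sulfur dioxide from a 3-sulfolene to a diene.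

The forecaster reasoned that both carbon-sulfur bonds would have to stretch before the pi system of the forming diene could compensate. It expected both bonds to break at the same time. The forecaster expected the methyl and isopropyl groups on the inner carbons to push the barrier up a little. It reasoned that the isopropyl group was the larger of the two, so that C6-S3 should stretch further than C2-S3. The forecaster assumed that the breaking bonds would be far from broken at the top and that the pi bonds of the diene would be only partly formed. The forecaster concluded that the transition state would lie in the middle of the path. The forecaster inferred a figure for the barrier from these same considerations.

Start with the geometry. The starting ring has C6-S3 at 1.83 Å at the reactant end of the path and C2-S3 at 1.83 Å. For the bond on the isopropyl side, the calculation has C6-S3 at 2.37 Å at the transition state; the forecast of 2.42 Å for C6-S3 is 0.05 Å longer than the calculated value and counts as a hit. The bond on the methyl side comes out in the optimised structure with C2-S3 at 2.26 Å. The forecast of 2.36 Å for C2-S3 is 0.10 Å longer than the calculated value and counts as a hit.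

The path crosses its top with a single imaginary frequency of 325i cm-1. C6-S3 makes up 48% of the stretching of the two breaking bonds in the imaginary mode, and C2-S3 makes up 52% of the stretching of the two breaking bonds in the imaginary mode.

Now the electrons. Charges are IAO charges and bond orders are Wiberg bond orders in the IAO basis, at B3LYP-D3(BJ)/def2-SVP. The two carbon-sulfur bonds stand at a bond order of 0.32 for C6-S3 at the transition state and a bond order of 0.37 for C2-S3. The carbon skeleton of the forming diene carries a bond order of 1.40 for C6-C8, a bond order of 1.35 for C7-C2 and a bond order of 1.41 for C8-C7. On the sulfur, the calculation sets a charge of 1.93 e on S3 at the reactant end of the path beside a charge of 1.51 e on S3 at the transition state. The carbon on the isopropyl side has a charge of -0.45 e on C6 at the reactant end of the path and a charge of -0.32 e on C6 at the transition state, and the carbon on the methyl side has a charge of -0.45 e on C2 at the reactant end of the path and a charge of -0.34 e on C2 at the transition state.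

How far has the step come at its top? C6-S3 stands at 58% of its change in bond order, and C2-S3 stands at 55% of its change in bond order. On average the two breaking bonds stand at 57% of their change in bond order. The computed path also has a synchronicity of 0.97 at the transition state. The blind forecast that the transition state would be central holds: the transition state is central. Along the path the bonds change in one stage, and along the path C6-S3 and C2-S3 change together.

That leaves the energies. For these, unless something else is named, an energy here is an electronic energy at M06-2X/def2-TZVP on geometries from B3LYP-D3(BJ)/def2-SVP in the gas phase, and a barrier is counted from the minimum at the reactant end of the path. The overall step carries a 15.8 kcal/mol reaction energy in electronic energy between the minima at the two ends of the path at M06-2X/def2-TZVP//B3LYP-D3(BJ)/def2-SVP in the gas phase. The climb comes to a barrier of 33.6 kcal/mol in electronic energy above the minimum at the reactant end of the path at M06-2X/def2-TZVP//B3LYP-D3(BJ)/def2-SVP in the gas phase. The blind forecast of 35.0 kcal/mol for the barrier in electronic energy above the minimum at the reactant end of the path at M06-2X/def2-TZVP//B3LYP-D3(BJ)/def2-SVP in the gas phase lies 1.4 kcal/mol over the calculated value and counts as a hit.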